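How high is the barrier for `C[C:9](=[CH2:1])[CH-:2][N+:7](C1OCCO1)=[CH2:8]>>C[C:9]1=[CH:2][N:7](C2OCCO2)[CH2:8][CH2:1]1`, and how far does that number differ from level to level?

Start with the bonds. C8-C1 forms as a new bond, and no bond is drawn as breaking outright. N7-C8 drops to a single bond, C9-C1 drops to a single bond, and C2-C9 rises to a double bond. The reactant as drawn carries a formal minus charge on C2 and a formal plus charge on N7, and the product carries neither. C1, C8, N7, C2 and C9 make up the five-membered ring of the product, with the methyl group on C9 and the ring with two oxygens on N7.

As drawn, from left to right, this step is a 1,5-electrocyclisation of a C-vinyl azomethine ylide.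

The saddle point and the minima on both sides were optimised at B3LYP-D3(BJ)/def2-SVP, and each of the other levels here is a single point on those geometries. So two questions are open. How high is the barrier at the geometry's own level? And what number does each single point give?

The setting, unless another is named: electronic energy, B3LYP-D3(BJ)/def2-SVP, the gas phase, with a barrier measured from the reactant at its lowest located minimum. The geometry's own level gives a barrier that comes to 9.6 kcal/mol above the reactant at its lowest located minimum, in electronic energy at B3LYP-D3(BJ)/def2-SVP in the gas phase. A single point with another basis set brings a barrier that comes to 8.7 kcal/mol above the reactant at its lowest located minimum, in electronic energy at B3LYP-D3(BJ)/6-31G(d)//B3LYP-D3(BJ)/def2-SVP in the gas phase. The second single point yields a barrier that comes to 9.6 kcal/mol above the reactant at its lowest located minimum, in electronic energy at M06-2X/6-311+G(d,p)//B3LYP-D3(BJ)/def2-SVP in the gas phase. The third comes to a barrier that comes to 8.7 kcal/mol above the reactant at its lowest located minimum, in electronic energy at PBE0-D3(BJ)/def2-SVP//B3LYP-D3(BJ)/def2-SVP in the gas phase. The fourth gives a barrier that comes to 8.7 kcal/mol above the reactant at its lowest located minimum, in electronic energy at ωB97M-V/def2-TZVP//B3LYP-D3(BJ)/def2-SVP in the gas phase.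

Now the reaction energies, in the same sequence of levels. What separates the ring product from the open reactant? The geometry's own level has a reaction energy that comes to -43.0 kcal/mol between the reactant and the product, each at its lowest located minimum, in electronic energy at B3LYP-D3(BJ)/def2-SVP in the gas phase. The first single point has a reaction energy that comes to -45.7 kcal/mol between the reactant and the product, each at its lowest located minimum, in electronic energy at B3LYP-D3(BJ)/6-31G(d)//B3LYP-D3(BJ)/def2-SVP in the gas phase. Then comes a reaction energy that comes to -47.6 kcal/mol between the reactant and the product, each at its lowest located minimum, in electronic energy at M06-2X/6-311+G(d,p)//B3LYP-D3(BJ)/def2-SVP in the gas phase. The third single point brings a reaction energy that comes to -49.2 kcal/mol between the reactant and the product, each at its lowest located minimum, in electronic energy at PBE0-D3(BJ)/def2-SVP//B3LYP-D3(BJ)/def2-SVP in the gas phase. The fourth yields a reaction energy that comes to -50.3 kcal/mol between the reactant and the product, each at its lowest located minimum, in electronic energy at ωB97M-V/def2-TZVP//B3LYP-D3(BJ)/def2-SVP in the gas phase.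

That leaves your second question, the barrier at each single point set against the geometry's own level. Take the basis set change to begin with: from B3LYP-D3(BJ)/def2-SVP to B3LYP-D3(BJ)/6-31G(d)//B3LYP-D3(BJ)/def2-SVP the barrier, counted from the reactant at its lowest located minimum, moves by 0.9 kcal/mol: the two values count as about the same; both barriers are in electronic energy in the gas phase. For the second single point, from B3LYP-D3(BJ)/def2-SVP to M06-2X/6-311+G(d,p)//B3LYP-D3(BJ)/def2-SVP the barrier, counted from the reactant at its lowest located minimum, moves by 0.0 kcal/mol: the two values count as about the same; both barriers are in electronic energy in the gas phase. For the third, from B3LYP-D3(BJ)/def2-SVP to PBE0-D3(BJ)/def2-SVP//B3LYP-D3(BJ)/def2-SVP the barrier, counted from the reactant at its lowest located minimum, moves by 0.9 kcal/mol: the two values count as about the same; both barriers are in electronic energy in the gas phase. And for the fourth, from B3LYP-D3(BJ)/def2-SVP to ωB97M-V/def2-TZVP//B3LYP-D3(BJ)/def2-SVP the barrier, counted from the reactant at its lowest located minimum, moves by 0.9 kcal/mol: the two values count as about the same; both barriers are in electronic energy in the gas phase.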